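Look at what sits around the reacting atoms in `C/[N:9]=[CH:6]/[O:2][C:3](=O)c1cccc(Cl)c1>>C[N:9]([CH:6]=[O:2])[C:3](=O)c1cccc(Cl)c1`. On the left, N9 carries a methyl group and a double bond to C6. C6 bears one hydrogen and O2. O2 is joined to C3, a carbonyl carbon attached to a chlorine-bearing benzene ring. What has to happen? You can read it off the drawing: N9-C3 forms and O2-C3 breaks, C6-O2 rises to a double bond, and C6-N9 drops to a single bond.

The step drawn here, read from left to right, is a Mumm rearrangement.

What would you expect from the structures alone? The forecaster reasoned that the acyl group must travel through a cyclic arrangement of N9, C6, O2 and C3. It judged that ring to be tight, and it expected the passage to be costly. The forecaster expected the product to lie below the reactant. It reasoned that two carbonyl groups sharing the nitrogen lone pair should be worth more than the arrangement on the left. It argued that the new carbon-oxygen double bond should be stronger than the carbon-nitrogen double bond lost. It assumed that two acyl groups competing for one lone pair would offset part of that gain.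

So how high is the climb? Unless something else is named, an energy here is an electronic energy at ωB97M-V/def2-TZVP on geometries from B3LYP-D3(BJ)/def2-SVP in the gas phase, and a barrier is counted from the reactant at its lowest located minimum. The calculation gives a barrier in electronic energy above the reactant at its lowest located minimum at ωB97M-V/def2-TZVP//B3LYP-D3(BJ)/def2-SVP in the gas phase that comes to 24.4 kcal/mol. The blind forecast of 32.0 kcal/mol for the barrier in electronic energy above the reactant at its lowest located minimum at ωB97M-V/def2-TZVP//B3LYP-D3(BJ)/def2-SVP in the gas phase was 7.6 kcal/mol too high.

Is that the only number you can quote for this saddle point? Bring in the zero-point energy and you reach a barrier in electronic energy with zero-point energy above the reactant at its lowest located minimum at ωB97M-V/def2-TZVP//B3LYP-D3(BJ)/def2-SVP in the gas phase that comes to 23.6 kcal/mol. Enthalpy comes next, with a barrier in enthalpy above the reactant at its lowest located minimum at ωB97M-V/def2-TZVP//B3LYP-D3(BJ)/def2-SVP in the gas phase that comes to 23.3 kcal/mol. For free energy you find a barrier in free energy (harmonic, 1 atm) above the reactant at its lowest located minimum at ωB97M-V/def2-TZVP//B3LYP-D3(BJ)/def2-SVP in the gas phase that comes to 24.1 kcal/mol.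

What about the soft vibrations? The treatment of low modes after Grimme gives each vibration an entropy between that of a harmonic oscillator and that of a free rotor, closer to the rotor the softer the vibration, while zero-point energy and enthalpy stay harmonic. That treatment brings a barrier in free energy (low modes after Grimme, 1 atm) above the reactant at its lowest located minimum at ωB97M-V/def2-TZVP//B3LYP-D3(BJ)/def2-SVP in the gas phase that comes to 24.0 kcal/mol. The other standard state brings a barrier in free energy (harmonic, 1 M) above the reactant at its lowest located minimum at ωB97M-V/def2-TZVP//B3LYP-D3(BJ)/def2-SVP in the gas phase that comes to 24.1 kcal/mol. With both choices in place you have a barrier in free energy (low modes after Grimme, 1 M) above the reactant at its lowest located minimum at ωB97M-V/def2-TZVP//B3LYP-D3(BJ)/def2-SVP in the gas phase that comes to 24.0 kcal/mol.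

Where does the count begin? The path has a starting point of its own, and from it the calculation reports a barrier in electronic energy above the minimum at the reactant end of the path at ωB97M-V/def2-TZVP//B3LYP-D3(BJ)/def2-SVP in the gas phase that comes to 22.7 kcal/mol.

Where does the step lead? It ends at `CN(C=O)C(=O)c1cccc(Cl)c1`. The path shows a reaction energy in electronic energy between the minima at the two ends of the path at ωB97M-V/def2-TZVP//B3LYP-D3(BJ)/def2-SVP in the gas phase that comes to -15.4 kcal/mol. The geometry method gives a reaction energy in electronic energy between the minima at the two ends of the path at B3LYP-D3(BJ)/def2-SVP in the gas phase that comes to -17.4 kcal/mol. The relaxed molecules give a reaction energy in electronic energy between the separate, relaxed molecules of the two sides at ωB97M-V/def2-TZVP//B3LYP-D3(BJ)/def2-SVP in the gas phase that comes to -17.6 kcal/mol. The blind forecast of -17.0 kcal/mol for the reaction energy in electronic energy between the separate, relaxed molecules of the two sides at ωB97M-V/def2-TZVP//B3LYP-D3(BJ)/def2-SVP in the gas phase was 0.6 kcal/mol too high, which counts as a hit.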